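What changes between the two sides of this step, atom by atom?

Start from the drawing and look at the groups on the reacting atoms: `[N-:5]=[N+:3]=[O:9].N#CCOC(=O)[CH:4]=[CH2:1]>>N#CCOC(=O)[C@@H:4]1[O:9][N:3]=[N:5][CH2:1]1`. The step drawn here, read from left to right, is a 1,3-dipolar cycloaddition of nitrous oxide to an alkene.

On the left stand two separate molecules. One is the three-atom chain N5, N3, O9, with a formal negative charge on the end atom N5, a formal positive charge on the middle atom N3, and O9 at the other end. The other is an ester whose alkene carbons, C4 and C1, are joined by a double bond. The ester group stands on C4, which also bears one hydrogen, and C1 is a methylene end. The single-bonded oxygen of the ester carries a methylene group that ends in a cyano group.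

On the right stands one molecule, a five-membered ring of C4, O9, N3, N5 and C1. Two bonds are new: O9-C4 forms at the carbon with the ester group, and N5-C1 forms at the methylene end. C4-C1 drops to a single bond, and O9-N3 drops to a single bond. The two formal charges of the chain are gone from the product as drawn. C4 is now a stereocentre, drawn as one configuration.

The two reaction energies told here are taken between the separate, relaxed molecules of the two sides, as the product side's energy less the reactant side's; in this class two molecules become one; a single level serves throughout, B3LYP-D3(BJ)/def2-SVP in the gas phase, for geometries and harmonic frequencies too. This step has an electronic reaction energy of -2.8 kcal/mol; with zero-point energy it stands at 0.1 kcal/mol: a correction of +2.9 kcal/mol. The correction is a change in zero-point energy, the energy that every vibration keeps even at absolute zero: where two molecules join, part of their translation and rotation turns into new vibrations, which add to the product side's zero-point energy. Over all 22,029 computed steps in which two molecules become one, whatever their class, none larger than 28 non-hydrogen atoms, around a median of +4.5 kcal/mol, four in five of the corrections lie from +3.4 kcal/mol to +5.6 kcal/mol; where no class is known, add 4.5 kcal/mol to the electronic reaction energy and keep a margin of 1.1 kcal/mol. That count is mostly of cycloadditions, though, and a whole class of any kind can lie outside its margin. In this class by itself 152 steps are counted: a median correction of +3.0 kcal/mol, with four in five from +2.5 kcal/mol to +3.4 kcal/mol; this step lies inside that range. Knowing the class sharpens the estimate: add 3.0 kcal/mol to the electronic reaction energy of a further step to reach the one with zero-point energy, margin 0.5 kcal/mol (how far that range reaches from its median); what the margin covers is the correction's spread, not the error of a reaction energy. This step by the coarser rule: 1.7 kcal/mol, against 0.1 kcal/mol from the calculation, a gap of 1.6 kcal/mol, outside that rule's margin of 1.1 kcal/mol. By the class's rule the estimate is -2.8 kcal/mol plus 3.0 kcal/mol, or 0.2 kcal/mol: a gap of 0.1 kcal/mol to the computed 0.1 kcal/mol, inside that rule's margin of 0.5 kcal/mol; the nearer estimate is the class's.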